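Two silicon groups sit at the two ends of the three-carbon chain in `C[Si](C)(C)/[CH:4]=[CH:3]\[CH2:7][SiH3:5]`, and both stand on one carbon in `C[Si](C)(C)[C@H:4]([CH:3]=[CH2:7])[SiH3:5]`. As drawn, from left to right, this step is a 1,3-silyl shift of an allylsilane.

What sits on each carbon of the chain? C4 bears the trimethylsilyl group and one hydrogen, and it is doubly bonded to C3. C3 bears one hydrogen and links the double bond to C7. C7 is a methylene carbon, and its fourth bond goes to Si5, the silicon of the silyl group, which carries three hydrogens. On the double bond, the trimethylsilyl group and C7 are drawn on the same side, the Z arrangement.

Which bonds change? Four of them, all among C4, C3, C7 and Si5. Si5-C7 breaks and Si5-C4 forms, so Si5 exchanges one end of the chain for the other. C3-C4 drops to a single bond, and C7-C3 rises to a double bond.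

What stays as it was? The trimethylsilyl group keeps its bond to C4 and its three methyl groups. Si5 keeps its three hydrogens, and every hydrogen on the chain stays on its carbon. Reactant and product are isomers.

What is new in the product? C4 now bears four different groups: hydrogen, trimethylsilyl, silyl and vinyl, the vinyl group being C3 and C7 with a terminal methylene at C7. C4 is thus a stereocentre, drawn as one configuration.

Counted from the reactant at its lowest located minimum; in this class one molecule passes through the saddle point; all at B3LYP-D3(BJ)/def2-SVP in the gas phase, the geometries and harmonic frequencies too. Added here is the change in zero-point energy, the energy that a molecule's vibrations keep even at absolute zero. 48.2 kcal/mol in electronic energy, 47.4 kcal/mol with zero-point energy: a correction of -0.8 kcal/mol. Over 145 counted reactions of the class: a median of -1.1 kcal/mol, -1.3 kcal/mol to -0.9 kcal/mol for four in five. For a further reaction of the class: its electronic barrier less 1.1 kcal/mol, margin 0.2 kcal/mol: enough in at least four of five counted reactions. 48.2 kcal/mol less 1.1 kcal/mol leaves 47.1 kcal/mol; computed: 47.4 kcal/mol; the gap, 0.3 kcal/mol, lies outside the margin.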